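What is the barrier of the step `O=[S:3]1(=O)[CH2:5][C:7](c2ccccn2)=[C:4](C(F)(F)F)[CH2:9]1>>O=[S:3]=O.FC(F)(F)[C:4]([C:7](c1ccccn1)=[CH2:5])=[CH2:9]`, and how does its value depend on the kind of energy and on the starting point of the count?

The five-membered ring holds S3, C5, C7, C4 and C9. S3 carries two oxygens and is bonded to the methylene carbons C5 and C9. C7 bears a pyridyl group and C4 bears a trifluoromethyl group, and these two ring carbons share the ring double bond. Each substituent therefore stands on a carbon next to a methylene carbon, one bond away from the carbons attached to sulfur.

As drawn, from left to right, this step is a cheletropic loss of sulfur dioxide from a 3-sulfolene to a diene.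

Both C5-S3 and C9-S3 break. C5-C7 and C4-C9 each rise to a double bond, and C7-C4 drops to a single bond.

The forecaster reasoned that neither group took part directly in the bond changes. The forecaster expected the saddle point to stay that of the plain ring. The pyridyl group should conjugate with the new diene, and that conjugation should ease both the barrier and the reaction energy. It reasoned that the barrier came from two carbon-sulfur bonds weakening at once, and that the gain in conjugation paid for only part of this. The forecaster argued that the two lost carbon-sulfur bonds would be roughly balanced by the bonding in free sulfur dioxide, the new carbon-carbon pi bond and the conjugated diene. It expected the balance to end on the uphill side in electronic energy.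

The convention comes first: barriers are counted from the reactant at its lowest located minimum; unless something else is named they are given in electronic energy, in the gas phase, at ωB97M-V/def2-TZVP//B3LYP-D3(BJ)/def2-SVP.

For the bare electronic energy the calculation gives a barrier of 36.1 kcal/mol in electronic energy above the reactant at its lowest located minimum at ωB97M-V/def2-TZVP//B3LYP-D3(BJ)/def2-SVP in the gas phase. The blind forecast of 33.0 kcal/mol for the barrier in electronic energy above the reactant at its lowest located minimum at ωB97M-V/def2-TZVP//B3LYP-D3(BJ)/def2-SVP in the gas phase lies 3.1 kcal/mol under the calculated value.

With zero-point energy the saddle point stands at a barrier of 34.1 kcal/mol in electronic energy with zero-point energy above the reactant at its lowest located minimum at ωB97M-V/def2-TZVP//B3LYP-D3(BJ)/def2-SVP in the gas phase. Enthalpy comes next, with a barrier of 34.4 kcal/mol in enthalpy above the reactant at its lowest located minimum at ωB97M-V/def2-TZVP//B3LYP-D3(BJ)/def2-SVP in the gas phase. The step to free energy brings a barrier of 33.5 kcal/mol in free energy (harmonic, 1 atm) above the reactant at its lowest located minimum at ωB97M-V/def2-TZVP//B3LYP-D3(BJ)/def2-SVP in the gas phase. The treatment of the low modes enters with a barrier of 33.8 kcal/mol in free energy (low modes after Grimme, 1 atm) above the reactant at its lowest located minimum at ωB97M-V/def2-TZVP//B3LYP-D3(BJ)/def2-SVP in the gas phase.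

The standard state of a free energy is the reference concentration of each species, given as a molarity for a dissolved species and as a pressure for a gas. On the molar standard state the two free energies are a barrier of 33.5 kcal/mol in free energy (harmonic, 1 M) above the reactant at its lowest located minimum at ωB97M-V/def2-TZVP//B3LYP-D3(BJ)/def2-SVP in the gas phase and a barrier of 33.8 kcal/mol in free energy (low modes after Grimme, 1 M) above the reactant at its lowest located minimum at ωB97M-V/def2-TZVP//B3LYP-D3(BJ)/def2-SVP in the gas phase.

The minimum at the reactant end of the path is a starting point of its own, and from it the count gives a barrier of 33.8 kcal/mol in electronic energy above the minimum at the reactant end of the path at ωB97M-V/def2-TZVP//B3LYP-D3(BJ)/def2-SVP in the gas phase.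

Now for where the step leads. The path ends with an 11.7 kcal/mol reaction energy in electronic energy between the minima at the two ends of the path at ωB97M-V/def2-TZVP//B3LYP-D3(BJ)/def2-SVP in the gas phase. The geometry level gives a -0.3 kcal/mol reaction energy in electronic energy between the minima at the two ends of the path at B3LYP-D3(BJ)/def2-SVP in the gas phase. The separated products give a 17.8 kcal/mol reaction energy in electronic energy between the separate, relaxed molecules of the two sides at ωB97M-V/def2-TZVP//B3LYP-D3(BJ)/def2-SVP in the gas phase. The blind forecast of 7.0 kcal/mol for the reaction energy in electronic energy between the separate, relaxed molecules of the two sides at ωB97M-V/def2-TZVP//B3LYP-D3(BJ)/def2-SVP in the gas phase lies 10.8 kcal/mol under the calculated value.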